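A: Here is the enaminone `C/C(N)=C(\C)C=O`, which is to split into `CC#CC` and `NC=O`. The forecaster thought at once of a cramped four-centre passage. It reasoned that no hydrogen is shuttled and that no wider cyclic arrangement is open to the molecule.

B: Which bonds are in play?

A: With labels the reactant is `C/[C:3]([CH:1]=O)=[C:5](\C)[NH2:6]`. C3-C1 breaks, C5-N6 breaks, and N6-C1 forms. The formyl carbon C1 and the amino nitrogen N6 leave as one molecule, and C3 and C5 stay with their methyl groups as the alkyne.

B: How did the forecaster get from there to a barrier?

A: The forecaster argued that such a four-centre passage should be costly. It reasoned further that the conjugation of the reactant would have to be given up, which should add to the cost of leaving it. A very high barrier was expected.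

B: And the place of the saddle point along the path?

A: The forecaster judged the step to be strongly uphill, so a late transition state was expected, with product-like geometry.

B: Did it commit to lengths?

A: To two. C3-C1 was expected to be far along in breaking. C5-N6 was expected to be somewhat less stretched, since the forecaster thought that the nitrogen should stay close to C5 while handing itself over to C1.

B: Then to the calculation. What does the optimised saddle point look like?

A: The reacting atoms form a ring of four atoms, and the structure has a single imaginary frequency of 527i cm-1. In the reactant the calculation finds a C3-C1 distance of 1.45 Å at the reactant end of the path. At the saddle point there is a C3-C1 distance of 1.76 Å at the transition state.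

B: How does that sit against the forecast?

A: The forecast of 2.15 Å for C3-C1 is 0.39 Å longer than the calculated value.

B: And the bond to nitrogen?

A: It starts from a C5-N6 distance of 1.37 Å at the reactant end of the path, and the saddle point shows a C5-N6 distance of 2.06 Å at the transition state. On this length, the forecast of 1.95 Å for C5-N6 is 0.11 Å shorter than the calculated value and counts as a hit. But the guess that C5-N6 would be less stretched than C3-C1 does not hold.

B: What of the new bond?

A: The optimised structure has an N6-C1 distance of 1.53 Å, against an N6-C1 distance of 1.36 Å at the product end of the path.

B: Lengths are one measure. How far have the bonds come in bond order?

A: A word on definitions: bond orders are Wiberg bond orders in the IAO basis and charges are IAO charges, at B3LYP-D3(BJ)/def2-SVP. By that measure C3-C1 stands at 50% of its change in bond order at the transition state, while C5-N6 stands at 72% of its change in bond order. For the forming bond, N6-C1 stands at 68% of its change in bond order.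

B: So which of the two breaking bonds is the stronger at that point?

A: The bond order of C3-C1 at the transition state, 0.57, is larger than that of C5-N6, 0.34. The alkyne carbons show a C5-C3 bond order of 2.12 at the transition state.

B: And which stretch carries the imaginary mode?

A: Of the stretching of the three forming and breaking bonds in the imaginary mode, C5-N6 makes up 60%, and of the stretching of the three forming and breaking bonds in the imaginary mode, C3-C1 makes up 36%.

B: Averaged over the ring, where does the saddle point lie?

A: The three forming and breaking bonds have made 63% of their change in bond order on average at the transition state. As to its position, the blind forecast that the transition state would be late holds: the transition state is late.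

B: Now the energies. What is the convention?

A: Throughout, the level is M06-2X/def2-TZVP//B3LYP-D3(BJ)/def2-SVP in the gas phase and the energies are given in electronic energy, unless something else is named; a barrier is counted from the minimum at the reactant end of the path. The two ends of the path are separated by a reaction energy of 20.7 kcal/mol in electronic energy between the minima at the two ends of the path at M06-2X/def2-TZVP//B3LYP-D3(BJ)/def2-SVP in the gas phase.

B: How high is the climb?

A: The computed path has a barrier in electronic energy above the minimum at the reactant end of the path at M06-2X/def2-TZVP//B3LYP-D3(BJ)/def2-SVP in the gas phase that comes to 79.3 kcal/mol.

B: And the verdict there?

A: The blind forecast of 70.0 kcal/mol for the barrier in electronic energy above the minimum at the reactant end of the path at M06-2X/def2-TZVP//B3LYP-D3(BJ)/def2-SVP in the gas phase lies 9.3 kcal/mol under the calculated value.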